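In `[cH:2]1[cH:11][cH:1][n:10][n:6][cH:7]1.CC(C)/[CH:8]=[CH:3]/C>>CC(C)[C@H:8]1[C@H:7]2[CH:2]=[CH:11][C@H:1]([N:10]=[N:6]2)[C@@H:3]1C`, the ring carbons C1 and C7 each sit next to a nitrogen, N10 and N6, and these two nitrogens are bonded to each other. C2 and C11 link the two reacting ring carbons on the other side of the ring. On the alkene, C3 carries a methyl group and C8 an isopropyl group. Two bonds form, C1-C3 and C7-C8, while C3-C8 drops to a single bond, N10-N6 rises to a double bond and C2-C11 rises to a double bond. As drawn, from left to right, this step is a Diels-Alder reaction of an azine with an alkene.

The forecaster pictured the alkene donating into a low-lying empty orbital of the ring. The forecaster reasoned that the main cost would be the ring's lost aromatic stabilisation. It reasoned that the adjacent nitrogens would weaken that cost, but that the barrier should still exceed that of an ordinary diene with a simple alkene. The forecaster judged that two new carbon-carbon single bonds would pay for the alkene and ring pi bonds given up. The forecaster concluded that the reaction should be close to thermoneutral and tilted slightly downhill.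

For the energies, unless something else is named, barriers are counted from the separated molecules and given in electronic energy, in the gas phase, at ωB97M-V/def2-TZVP//B3LYP-D3(BJ)/def2-SVP. The calculation finds a barrier that comes to 27.6 kcal/mol in electronic energy above the separated molecules at ωB97M-V/def2-TZVP//B3LYP-D3(BJ)/def2-SVP in the gas phase. The blind forecast of 35.0 kcal/mol for the barrier in electronic energy above the separated molecules at ωB97M-V/def2-TZVP//B3LYP-D3(BJ)/def2-SVP in the gas phase was 7.4 kcal/mol too high.

Turning to the level of theory, with the saddle point and the minima on both sides kept as optimised at B3LYP-D3(BJ)/def2-SVP, the barrier in electronic energy above the separated molecules in the gas phase comes to 24.5 kcal/mol at B3LYP-D3(BJ)/def2-SVP, 23.9 kcal/mol at M06-2X/6-31G(d), 24.1 kcal/mol at PBE0-D3(BJ)/def2-TZVP and 27.6 kcal/mol at ωB97M-V/def2-TZVP. Two of these levels can be read against the geometry's own level. Going from B3LYP-D3(BJ)/def2-SVP to M06-2X/6-31G(d)//B3LYP-D3(BJ)/def2-SVP, in electronic energy in the gas phase, moves the barrier, counted from the separated molecules, by 0.6 kcal/mol: the two values count as about the same. Likewise, Going from B3LYP-D3(BJ)/def2-SVP to PBE0-D3(BJ)/def2-TZVP//B3LYP-D3(BJ)/def2-SVP, in electronic energy in the gas phase, moves the barrier, counted from the separated molecules, by 0.4 kcal/mol: the two values count as about the same.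

Continuum models of two solvents come last, each solvent treated in two ways. The barrier, counted from the separated molecules, rises by 1.1 kcal/mol on the way from the gas phase into a conductor-like polarizable continuum model of acetonitrile, at B3LYP-D3(BJ)/def2-SVP, in electronic energy, and the barrier, counted from the separated molecules, rises by 1.8 kcal/mol on the way from the gas phase into the SMD (solvation model based on density) continuum model of acetonitrile, at B3LYP-D3(BJ)/def2-SVP, in electronic energy. The second solvent passes through the same two kinds of model. The barrier, counted from the separated molecules, moves by 0.6 kcal/mol on the way from the gas phase into a conductor-like polarizable continuum model of toluene, at B3LYP-D3(BJ)/def2-SVP, in electronic energy: the two values count as about the same, and the barrier, counted from the separated molecules, rises by 1.9 kcal/mol on the way from the gas phase into the SMD (solvation model based on density) continuum model of toluene, at B3LYP-D3(BJ)/def2-SVP, in electronic energy.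

The path leads on to the bicyclic product. The geometry's own level gives a -2.1 kcal/mol reaction energy in electronic energy between the minima at the two ends of the path at B3LYP-D3(BJ)/def2-SVP in the gas phase. The path ends with a -8.3 kcal/mol reaction energy in electronic energy between the minima at the two ends of the path at ωB97M-V/def2-TZVP//B3LYP-D3(BJ)/def2-SVP in the gas phase. The separate molecules show a -12.3 kcal/mol reaction energy in electronic energy between the separate, relaxed molecules of the two sides at ωB97M-V/def2-TZVP//B3LYP-D3(BJ)/def2-SVP in the gas phase. The blind forecast of -4.0 kcal/mol for the reaction energy in electronic energy between the separate, relaxed molecules of the two sides at ωB97M-V/def2-TZVP//B3LYP-D3(BJ)/def2-SVP in the gas phase was 8.3 kcal/mol too high.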